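Across this step iridium stays with both of its ligands, and the substrate keeps its thienyl ring, its phenyl ring and its acetamide chain. Here is the step: `CC(=O)N[C@H](C[C:4](c1cccs1)=[O:2])c1ccccc1.[IrH+:3]<-1<-2<-3<-4<-5(<-[c]6(C)[c]4([c]3(C)[c]2(C)[c-]61C)C)[N:1](CC[NH2:7]5)S(c1ccc(C)cc1)(=O)=O>>CC(=O)N[C@H](C[C@H:4](c1cccs1)[OH:2])c1ccccc1.[Ir+:3]<-1<-2<-3<-45([N:1](S(=O)(c6ccc(cc6)C)=O)CC[NH:7]5)<-[c]5(C)[c-]4(C)[c]1(C)[c]2([c]35C)C`. The change drawn is a transfer of two hydrogens, one from iridium and one from nitrogen, to a carbonyl group. At the start Ir3 bears pentamethylcyclopentadienyl and a tosylated ethylenediamine, with H3 on the metal as well and H7 on N7, the nitrogen that has no tosyl group. Both energies and geometries were taken from a neural network potential, OrbMol v2. The whole is neutral, as the charges drawn on the metal and on its ring cancel. At the start and at the end the two molecules form one complex. In the drawing C4-H3 and O2-H7 form while Ir3-H3 and N7-H7 break. C4 thereby turns from a ketone carbon into an alcohol carbon that carries the thienyl ring and the chain.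

The forecaster was given the drawing, the kind of step, the method and a note on the starting form, but no number. The forecaster reasoned that the methyl-bearing ring, a strong electron donor, made the hydride H3 rich and ready to leave, while the firm hold of iridium on hydrogen kept the barrier from vanishing. It saw the tosyl group draw density from N1 and let that nitrogen stay on the metal as a soft amide, leaving N7, a neutral amine, to give up H7, which it judged acidic enough to reach O2 by a hydrogen bond and pre-organize the ring of the concerted step. At C4 it weighed the thienyl ring, whose donation dulled the carbonyl and would cost conjugation on reduction, along with the mild bulk of the neighbouring chain and a possible secondary contact from its amide. It pictured an asynchronous saddle point, with hydride transfer well advanced and the proton lagging, as O2 could take H7 fully only after C4 had gained H3. It judged the step mildly uphill, as a strong carbon-hydrogen bond and an alcohol formed while the metal ended as an electron-poor amido species, only partly repaid by donation from nitrogen and any hydrogen bond from the alcohol. At the saddle point it kept C4-H3 long and Ir3-H3 only moderately stretched.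

Now the calculation. The hydride still bridges metal and carbon at the saddle point, nearer to carbon, while the proton is on the move. Ir3-H3 is 1.59 Å at the start and 1.98 Å at the saddle. On Ir3-H3 at the saddle the forecaster said 1.72 Å, which is 0.26 Å too short. C4-H3 goes from 1.22 Å at the transition state to 1.10 Å at the end. The guess for C4-H3 at the transition state, 1.55 Å, lay 0.33 Å too long. The angle Ir3-H3-C4 is 154° in the transition structure. At the start N7-H7 is 1.02 Å, at the saddle point 1.11 Å. The saddle-point length of O2-H7 is left out, as the method fixes it less well. At the end O2-H7 reads 0.99 Å. At the start O2-C4 is 1.22 Å, at the saddle point 1.33 Å, at the end 1.41 Å. On the metal, Ir3-N7 moves from 2.15 Å through 2.10 Å at the transition state to 1.99 Å. Ir3-N1 stands at 2.09 Å in the transition state, against 2.15 Å at the start and 2.01 Å at the end.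

OrbMol v2 aims to copy ωB97M-V/def2-TZVPD; a small network trained at this level on similar steps corrected its electronic energies. Zero-point energy is not part of the electronic energies, while a hydrogen moves in this step. Energies are gas-phase electronic energy, counted from the starting minimum. The step takes a climb of 18.1 kcal/mol to the saddle point. The start is one located arrangement of the partners, in one conformer, which need not be the lowest. The forecast of 11.0 kcal/mol for the barrier proved 7.1 kcal/mol too low. The second minimum sits 5.0 kcal/mol above the first, and that leaves a return barrier of 13.1 kcal/mol. For the end minus the start the guess came to 4.0 kcal/mol, 1.0 kcal/mol too low.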